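Let us take the bonds in `C[C@H:7]1[C:2](=O)[CH:8]=[C:5]1c1cccc(C#N)c1>>C/[CH:7]=[C:5](\c1cccc(C#N)c1)[CH:8]=[C:2]=O`: C2-C7 has to break. In the drawn product, C2-C8 rises to a double bond, C5-C7 rises to a double bond, and C8-C5 drops to a single bond. The step drawn here, read from left to right, is an electrocyclic ring opening of a cyclobutenone to a vinylketene.

What sits on these atoms? C2 is the carbonyl carbon and keeps its oxygen throughout. C7 carries the methyl group and a hydrogen, C8 carries a hydrogen, and C5 carries the aryl ring with its cyano group. The four-membered ring of the reactant is gone in the product.

So we put our questions on the board. How long has C2-C7 grown at the transition state? How far has each bond travelled by then? Does charge shift between the two carbons that part? How high is the climb, and where does the step end?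

We start with the geometry. The optimised structures have a C2-C7 distance of 1.57 Å at the reactant end of the path and a C2-C7 distance of 2.09 Å at the transition state.

Now we turn to how far the bonds have come. For what comes next, the charges are IAO charges and the bond orders are of Wiberg's kind, in the IAO basis, at B3LYP-D3(BJ)/def2-SVP. C2-C7 has made 56% of its change in bond order at the transition state. The bond that breaks shows C2-C7 with a bond order of 0.43. The others we named show C2-C8 with a bond order of 1.35, C8-C5 with a bond order of 1.35 and C5-C7 with a bond order of 1.29. Along the path the bonds change in one stage, and this is a central transition state.

Does the stretching bond pull charge toward either end? The calculation has C2 with a charge of 0.37 e at the reactant end of the path and C2 with a charge of 0.39 e at the transition state. For its partner we read C7 with a charge of -0.15 e at the reactant end of the path and C7 with a charge of -0.20 e at the transition state.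

Now we come to the energy. For everything on this part of the board, read every energy as electronic energy at ωB97M-V/def2-TZVP on geometries from B3LYP-D3(BJ)/def2-SVP in the gas phase unless the sentence names something else, and every barrier as measured from the reactant at its lowest located minimum. The climb comes out as a barrier of 27.7 kcal/mol in electronic energy above the reactant at its lowest located minimum at ωB97M-V/def2-TZVP//B3LYP-D3(BJ)/def2-SVP in the gas phase. The step ends with a 0.9 kcal/mol reaction energy in electronic energy between the reactant and the product, each at its lowest located minimum at ωB97M-V/def2-TZVP//B3LYP-D3(BJ)/def2-SVP in the gas phase.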